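How high is the barrier for joining these two molecules into a ring?

The step to work through: `CC(=O)[C:8]#[N+:5][S-:3].C[C:7](C)=[N:6]C1CC1>>CC(=O)[C:8]1=[N:5][S:3][N:6](C2CC2)[C:7]1(C)C`. The step drawn here, read from left to right, is a 1,3-dipolar cycloaddition of a nitrile sulfide to an imine. This way round is one of two ways in which these two partners could add; calculation alone does not settle which way such partners take in an experiment. Partner A is `CC(=O)[C:8]#[N+:5][S-:3]`, which bears S3, N5 and C8, and partner B is `C[C:7](C)=[N:6]C1CC1`, which bears N6 and C7.

Start with what the drawing gives. In partner A the chain runs C8, N5, S3, with a triple bond drawn at C8-N5, a positive formal charge on N5 and a negative one on S3. An acetyl group hangs on C8. In partner B, C7 carries two methyl groups and a double bond to N6, and N6 carries the cyclopropyl group. The product is a five-membered ring.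

Two bonds form: C8-C7 and S3-N6. C7-N6 drops to a single bond. C8-N5 is drawn triple in partner A and double in the product. The acetyl group and the two methyl groups each stand on a carbon that takes part in a new bond, and the cyclopropyl group stands on a nitrogen that does too.

For these notes, by bond order is meant the Wiberg bond order in the IAO basis, by charge the IAO charge, at B3LYP-D3(BJ)/def2-SVP. That leaves several things open. Is there an intermediate on the way to the ring? How far has each bond come at the saddle point? Which partner gives electrons to which? What does each partner pay to bend into shape?

Intermediate first: the path runs in one stage. The saddle point has C8-C7 at 2.12 Å and S3-N6 at 2.62 Å at the transition state, on the way to a C8-C7 distance of 1.55 Å at the product end of the path and an S3-N6 distance of 1.75 Å. In terms of progress, C8-C7 stands at 38% of its change in bond order at the transition state, and S3-N6 stands at 27% of its change in bond order. The two forming bonds have made 32% of their change in bond order on average. The two multiple bonds of the partners show a bond order of 1.99 for C8-N5 and a bond order of 1.52 for C7-N6. The saddle point is early.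

Now the electrons. Looking at the frontier orbitals, the gap from the HOMO of partner A to the LUMO of partner B at B3LYP-D3(BJ)/def2-SVP, 6.7 eV, is larger than the gap from the HOMO of partner B to the LUMO of partner A at B3LYP-D3(BJ)/def2-SVP, 3.8 eV. At the saddle point the calculation has a net charge of -0.01 e on partner A at the transition state and a net charge of 0.01 e on partner B at the transition state.

Now the energies. Energies are given in electronic energy at ωB97M-V/def2-TZVP//B3LYP-D3(BJ)/def2-SVP in the gas phase and a barrier is counted from the complex of the two partners, unless something else is named. For the climb itself, the calculation finds a 23.8 kcal/mol barrier in electronic energy above the complex of the two partners at ωB97M-V/def2-TZVP//B3LYP-D3(BJ)/def2-SVP in the gas phase.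

What about the bending? The electronic distortion energy of partner B at B3LYP-D3(BJ)/def2-SVP in the gas phase, 11.2 kcal/mol, is smaller than that of partner A, 20.3 kcal/mol. The 20.3 kcal/mol of electronic energy to distort partner A, the 11.2 kcal/mol of electronic energy to distort partner B and the electronic interaction energy of -21.1 kcal/mol between them add up to the barrier of 10.4 kcal/mol in electronic energy above the separated molecules at B3LYP-D3(BJ)/def2-SVP in the gas phase.

Where does the step end? For the whole step the calculation has a reaction energy that comes to -34.5 kcal/mol in electronic energy between the minima at the two ends of the path at ωB97M-V/def2-TZVP//B3LYP-D3(BJ)/def2-SVP in the gas phase.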